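I start with what is drawn. Both reactions use the same azide, `CC[N:8]=[N+:7]=[N-:6]`, with an ethyl group on N8 and a bare nitrogen end at N6. The methoxycarbonyloxy member is this reaction: `CC[N:8]=[N+:7]=[N-:6].COC(=O)OC[C:4]#[CH:9]>>CC[n:8]1[n:7][n:6][cH:9][c:4]1COC(=O)OC`. The acetoxymethyl member is this one: `CC[N:8]=[N+:7]=[N-:6].CC(=O)OCC[C:4]#[CH:9]>>CC[n:8]1[n:7][n:6][cH:9][c:4]1CCOC(C)=O`.

I read the alkynes next. C9 carries a hydrogen in both. C4 carries the side chain in both. In the methoxycarbonyloxy member, one methylene links C4 to an oxygen of the carbonate. In the acetoxymethyl member, two methylene groups link C4 to the oxygen of the acetate ester. The change therefore sits on C4, an atom that gains a bond. The azide and the hydrogen on C9 stay identical.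

Two bonds form in each reaction: N8-C4 and N6-C9. Each product has a five-membered ring.

I have three questions. How high is each barrier? Does N8-C4, the bond at the changed carbon, stand differently from N6-C9 at the transition state? What charge sits on C4?

I take the energy question now. Unless something else is named, an energy here is an electronic energy at ωB97M-V/def2-TZVP on geometries from B3LYP-D3(BJ)/def2-SVP in the gas phase, and a barrier is counted from the separated molecules. For this pair, going from the acetoxymethyl member to the methoxycarbonyloxy member lowers the barrier in electronic energy above the separated molecules at ωB97M-V/def2-TZVP//B3LYP-D3(BJ)/def2-SVP in the gas phase by 2.2 kcal/mol, from 19.1 kcal/mol to 16.9 kcal/mol.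

Next I look inside each transition state. By bond order is meant the Wiberg bond order in the IAO basis, by charge the IAO charge, at B3LYP-D3(BJ)/def2-SVP. I begin with N8-C4, the bond on the changed carbon, and set N6-C9 beside it. N6-C9 and N8-C4 are about equally far along at the transition state of the acetoxymethyl member. Now the other member: at the transition state of the methoxycarbonyloxy member, N6-C9 and N8-C4 are about equally far along. Where do these saddle points sit on the path? The transition state is early in both members.

I move on to the wider comparison of progress and charge. For these quantities, the two members are about the same in the mean share of their change in bond order that the two forming bonds have made, the charge on N8, the charge on N6 and the charge on C9, all at the transition state. How evenly do the two bonds change? The synchronicity at the transition state of the acetoxymethyl member, 0.91, is smaller than that at the transition state of the methoxycarbonyloxy member, 0.98. Now for the changed carbon. The charge on C4 at the transition state of the acetoxymethyl member, 0.00 e, is more positive than that at the transition state of the methoxycarbonyloxy member, -0.04 e.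

Where does each step end? The reaction energy in electronic energy between the separate, relaxed molecules of the two sides at ωB97M-V/def2-TZVP//B3LYP-D3(BJ)/def2-SVP in the gas phase for the acetoxymethyl member, -76.9 kcal/mol, is higher than that for the methoxycarbonyloxy member, -78.2 kcal/mol.

I close with the barriers again: the barrier in electronic energy above the separated molecules at B3LYP-D3(BJ)/def2-SVP in the gas phase for the methoxycarbonyloxy member, 10.8 kcal/mol, is lower than that for the acetoxymethyl member, 12.0 kcal/mol.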